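`COC(=O)[C:4]([C:2](C(F)(F)F)=[CH2:8])=[N+:9]=[N-:3]`

Two substituents mark this reactant, and each sits on a reacting atom. C4 carries the ester group and the diazo unit, with N9 bonded to C4 and N3 at the terminus of that unit. C2, the neighbour of C4, carries the trifluoromethyl group and is doubly bonded to C8, a methylene end with two hydrogens and no substituent. Formally, N9 bears the positive charge and N3 the negative one. The atoms C8 and N3 stand at opposite termini of a chain of five atoms: C8, C2, C4, N9 and N3.

The step in question is `COC(=O)[C:4]([C:2](C(F)(F)F)=[CH2:8])=[N+:9]=[N-:3]>>COC(=O)[C:4]1=[C:2](C(F)(F)F)[CH2:8][N:3]=[N:9]1`. As drawn, from left to right, this step is a 1,5-electrocyclisation of a vinyldiazo compound to a 3H-pyrazole.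

The drawn product has a five-membered ring and carries no formal charges. The ester group stays on C4 and the trifluoromethyl group on C2. Exactly one bond forms, C8-N3. C8-C2 and C4-N9 drop to single bonds, and C2-C4 rises to a double bond. N9-N3 is drawn as a double bond on both sides of the arrow.

The drawings leave several matters open. How high is the barrier of this step? Where on the path does the transition state lie? How far has the C8-N3 bond progressed at that point? And how many stages does the path have?

For what follows, the level is B3LYP-D3(BJ)/def2-SVP in the gas phase and the energies are given in electronic energy, unless something else is named; a barrier is counted from the minimum at the reactant end of the path. In addition, charges are IAO charges and bond orders are Wiberg bond orders in the IAO basis.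

The gap between C8 and N3 is the thing to watch along the path. 1% into the stretch of the path in which the bonds change, the electronic energy at B3LYP-D3(BJ)/def2-SVP in the gas phase stands at 13.5 kcal/mol above the minimum at the reactant end of the path; C8-N3 is 2.62 Å long (bond order 0.10).

The next place to look is the same pair of atoms at the top of the climb. 50% into that stretch the energy stands at 29.7 kcal/mol; C8-N3 is 2.11 Å long (bond order 0.47).

On the position of this saddle point, the transition state lies at 50% of the stretch of the path in which the bonds change, and judged by how far the bond changes have come, the transition state is central. The saddle point presents a 29.7 kcal/mol barrier in electronic energy above the minimum at the reactant end of the path at B3LYP-D3(BJ)/def2-SVP in the gas phase, set beside a 31.1 kcal/mol barrier in electronic energy above the minimum at the reactant end of the path at ωB97M-V/def2-TZVP//B3LYP-D3(BJ)/def2-SVP in the gas phase.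

As for the new bond, C8-N3 is half changed at 54% of the stretch of the path in which the bonds change. As for the stages, the path has a single stage.

A final look goes to C8 and N3 past the saddle point. 95% into the stretch of the path in which the bonds change, the electronic energy at B3LYP-D3(BJ)/def2-SVP in the gas phase stands at 7.0 kcal/mol above the minimum at the reactant end of the path; C8-N3 is 1.61 Å long (bond order 0.95).

At 95% of that stretch the path is not yet at its end: the energy there lies 7.9 kcal/mol above the minimum at the product end of the path. The calculation gives a reaction energy of -0.9 kcal/mol in electronic energy between the minima at the two ends of the path at B3LYP-D3(BJ)/def2-SVP in the gas phase.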